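`CO[C:1](=[CH2:6])[O:3][CH2:8]/[CH:9]=[CH:4]/C(N)=O`

A: Start with the ring of atoms in which the bonds change: C1, O3, C8, C9, C4, C6. In the reactant `CO[C:1](=[CH2:6])[O:3][CH2:8]/[CH:9]=[CH:4]/C(N)=O` they make an open chain, with C6 at one end and C4 at the other.

B: And the product?

A: `CO[C:1]([CH2:6][C@H:4](C(N)=O)[CH:9]=[CH2:8])=[O:3]`. C6-C4 forms and O3-C8 breaks. C1-O3 rises to a double bond, and so does C8-C9. C6-C1 drops to a single bond, and C9-C4 does too. The methoxy group stays on C1 and the amide group stays on C4 throughout.

B: So one bond forms, one breaks, and four change their order. What shape does the saddle point take?

A: At the transition state the reacting atoms form a ring of six atoms, a boat, with the amide carbonyl group s-trans to the reacting C9-C4 double bond. The saddle point and the minima on both sides were optimised at B3LYP-D3(BJ)/def2-SVP in the gas phase. Each of the other levels is a single point on those geometries.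

B: Then the open questions are these. How high is the barrier at the level of the geometries? What does each of the other levels give for this saddle point? And what does each give for the reaction energy?

A: The convention comes before any number: what follows is electronic energy at B3LYP-D3(BJ)/def2-SVP in the gas phase wherever nothing else is named, with each barrier counted from the reactant at its lowest located minimum.

B: Go on with the barriers, one level after another.

A: For this step, the barrier in electronic energy above the reactant at its lowest located minimum in the gas phase, always with the saddle point and the minima on both sides as optimised at B3LYP-D3(BJ)/def2-SVP, comes to 20.9 kcal/mol at B3LYP-D3(BJ)/def2-SVP, 19.0 kcal/mol at B3LYP-D3(BJ)/6-31G(d), 24.0 kcal/mol at PBE0-D3(BJ)/def2-TZVP, 27.0 kcal/mol at ωB97M-V/def2-TZVP and 27.2 kcal/mol at ωB97X-D/def2-TZVP.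

B: Now the reaction energies, in the same order.

A: The level of the geometries yields a reaction energy in electronic energy between the separate, relaxed molecules of the two sides at B3LYP-D3(BJ)/def2-SVP in the gas phase that comes to -33.9 kcal/mol. With the other small basis set comes a reaction energy in electronic energy between the separate, relaxed molecules of the two sides at B3LYP-D3(BJ)/6-31G(d)//B3LYP-D3(BJ)/def2-SVP in the gas phase that comes to -35.0 kcal/mol.

B: And the three single points with the triple-zeta basis set?

A: The next one has a reaction energy in electronic energy between the separate, relaxed molecules of the two sides at PBE0-D3(BJ)/def2-TZVP//B3LYP-D3(BJ)/def2-SVP in the gas phase that comes to -34.3 kcal/mol. Then there is a reaction energy in electronic energy between the separate, relaxed molecules of the two sides at ωB97M-V/def2-TZVP//B3LYP-D3(BJ)/def2-SVP in the gas phase that comes to -35.1 kcal/mol. The remaining level returns a reaction energy in electronic energy between the separate, relaxed molecules of the two sides at ωB97X-D/def2-TZVP//B3LYP-D3(BJ)/def2-SVP in the gas phase that comes to -35.2 kcal/mol.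

B: That leaves the shifts of the barrier against the level of the geometries. Which way does each one go, and by how much?

A: Keeping the order of levels, in electronic energy in the gas phase, the change from B3LYP-D3(BJ)/def2-SVP to B3LYP-D3(BJ)/6-31G(d)//B3LYP-D3(BJ)/def2-SVP lowers the barrier, counted from the reactant at its lowest located minimum, by 1.9 kcal/mol.

B: Next level.

A: Here, in electronic energy in the gas phase, the change from B3LYP-D3(BJ)/def2-SVP to PBE0-D3(BJ)/def2-TZVP//B3LYP-D3(BJ)/def2-SVP raises the barrier, counted from the reactant at its lowest located minimum, by 3.1 kcal/mol.

B: And the two that remain?

A: For one of them, in electronic energy in the gas phase, the change from B3LYP-D3(BJ)/def2-SVP to ωB97M-V/def2-TZVP//B3LYP-D3(BJ)/def2-SVP raises the barrier, counted from the reactant at its lowest located minimum, by 6.2 kcal/mol. For the other, in electronic energy in the gas phase, the change from B3LYP-D3(BJ)/def2-SVP to ωB97X-D/def2-TZVP//B3LYP-D3(BJ)/def2-SVP raises the barrier, counted from the reactant at its lowest located minimum, by 6.3 kcal/mol.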